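`CC(=O)/[CH:1]=[CH:6]/[O:7][CH2:3]/[CH:8]=[CH:9]\C`

I start with the ring. Six atoms carry all the change: C1, C6, O7, C3, C8, C9. I write the reactant with its labels, `CC(=O)/[CH:1]=[CH:6]/[O:7][CH2:3]/[CH:8]=[CH:9]\C`, and walk round. C1 is double-bonded to C6. C6 is bonded to O7. O7 is bonded to the methylene carbon C3. C3 is bonded to C8, and C8 is double-bonded to C9. The two ends, C1 and C9, are not yet joined. C1 bears the acetyl group. C9 bears a methyl group.

Now the product, `CC(=O)[C@H:1]([C@@H:9](C)[CH:8]=[CH2:3])[CH:6]=[O:7]`. C1-C9 forms. O7-C3 breaks. C6-O7 rises to a double bond, and that makes an aldehyde. C3-C8 rises to a double bond, and that makes a vinyl end. C1-C6 drops to a single bond. C8-C9 drops to a single bond. One bond forms and one bond breaks, all in the same step. At the saddle point the six reacting atoms close a ring, which the calculation describes as a boat, with the acetyl carbonyl group s-trans to the reacting C1-C6 double bond.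

How high is the climb? And which number do I mean when I say that? I fix my convention now: unless something else is named, an energy here is an electronic energy at ωB97M-V/def2-TZVP on geometries from B3LYP-D3(BJ)/def2-SVP in the gas phase, and a barrier is counted from the reactant at its lowest located minimum.

On that footing the optimised saddle point stands at a barrier in electronic energy above the reactant at its lowest located minimum at ωB97M-V/def2-TZVP//B3LYP-D3(BJ)/def2-SVP in the gas phase that comes to 37.1 kcal/mol.

What does the kind of energy do to it? I take zero-point energy as my next move: going from electronic energy to electronic energy with zero-point energy at B3LYP-D3(BJ)/def2-SVP in the gas phase lowers the barrier, counted from the reactant at its lowest located minimum, by 1.5 kcal/mol. With that correction I get a barrier in electronic energy with zero-point energy above the reactant at its lowest located minimum at ωB97M-V/def2-TZVP//B3LYP-D3(BJ)/def2-SVP in the gas phase that comes to 35.5 kcal/mol.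

Next, enthalpy. The enthalpy of activation is the difference in heat content between the saddle point and the starting minimum, thermal terms included. Here going from electronic energy to enthalpy at B3LYP-D3(BJ)/def2-SVP in the gas phase lowers the barrier, counted from the reactant at its lowest located minimum, by 2.0 kcal/mol. The result is a barrier in enthalpy above the reactant at its lowest located minimum at ωB97M-V/def2-TZVP//B3LYP-D3(BJ)/def2-SVP in the gas phase that comes to 35.0 kcal/mol.

I move one kind further. The computed value is a barrier in free energy (harmonic, 1 atm) above the reactant at its lowest located minimum at ωB97M-V/def2-TZVP//B3LYP-D3(BJ)/def2-SVP in the gas phase that comes to 37.4 kcal/mol. As for the shift, going from electronic energy to free energy (harmonic, 1 atm) at B3LYP-D3(BJ)/def2-SVP in the gas phase moves the barrier, counted from the reactant at its lowest located minimum, by 0.4 kcal/mol, which counts as about the same.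

Does the treatment of the low modes matter? Handled after Grimme, they lead to a barrier in free energy (low modes after Grimme, 1 atm) above the reactant at its lowest located minimum at ωB97M-V/def2-TZVP//B3LYP-D3(BJ)/def2-SVP in the gas phase that comes to 36.7 kcal/mol.

Now the starting point of the count. The path from the saddle point ends, on the reactant side, in a minimum of its own. What is the climb from there? I find a barrier in electronic energy above the minimum at the reactant end of the path at ωB97M-V/def2-TZVP//B3LYP-D3(BJ)/def2-SVP in the gas phase that comes to 36.7 kcal/mol.

One item is left, the standard state. What does the change of standard state do to a step with one molecule in and one molecule out? The calculation ends on a barrier in free energy (low modes after Grimme, 1 M) above the reactant at its lowest located minimum at ωB97M-V/def2-TZVP//B3LYP-D3(BJ)/def2-SVP in the gas phase that comes to 36.7 kcal/mol.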